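In `CC[C:6](C)=[N+:9]=[N-:4].CO[C:3]#[C:8]C>>CC[C@@:6]1(C)[N:9]=[N:4][C:8](C)=[C:3]1OC`, C6-C3 and N4-C8 have to be made and no bond broken outright: how high is the barrier of this step?

As drawn, from left to right, this step is a 1,3-dipolar cycloaddition of a diazo compound to an alkyne.

The diazo compound `CC[C:6](C)=[N+:9]=[N-:4]` carries its diazo group on C6, a carbon that also bears one methyl and one ethyl group; N9 is the central nitrogen, with the positive formal charge, and N4 the terminal one, with the negative formal charge. The alkyne `C[C:8]#[C:3]OC` is unsymmetrical: C3 bears a methoxy group through its oxygen, and C8 bears a methyl group. The pairing is C6 with the methoxy-bearing C3, and N4 with the methyl-bearing C8. C6-N9 drops to a single bond, and C3-C8 drops to a double bond. The product `CC[C@@:6]1(C)[N:9]=[N:4][C:8](C)=[C:3]1OC` has a five-membered ring of C6, N9, N4, C8 and C3, with neither nitrogen charged; C6 is now a saturated ring carbon with four single bonds, to C3, N9 and its methyl and ethyl groups.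

Counted from the complex of the two partners: electronic energies, gas phase, geometries from B3LYP-D3(BJ)/def2-SVP throughout. +1.0 kcal/mol: by so much this step's barrier moves from B3LYP-D3(BJ)/def2-SVP, 14.3 kcal/mol, to B3LYP-D3(BJ)/def2-TZVP, 15.3 kcal/mol. Computed alike, 54 steps of its class show a median move of +0.7 kcal/mol; between 0.0 kcal/mol and +1.2 kcal/mol fall eight of ten moves: this step lies inside that span. For a next step computed alike, put the B3LYP-D3(BJ)/def2-TZVP barrier at the B3LYP-D3(BJ)/def2-SVP barrier plus the class's median, allowance 0.7 kcal/mol: among the steps counted the allowance covered eight of ten or more. By themselves this step's two barriers differ by 1.0 kcal/mol; after the median is added the sum, 15.0 kcal/mol, stands 0.3 kcal/mol away, within the allowance. The 54 steps counted include this step.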